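Start with the two partners as drawn. The first is `O[CH:5]=[CH2:3]`, a carbon-carbon double bond with a hydroxyl group on C5 and a plain methylene end at C3. The second is `[H]/N=C\[CH:6]=O`, in which C6 is an aldehyde carbon: it carries a doubly bonded oxygen, the hydrogen H6, and an imine carbon as its neighbour. The product is `[H]/N=C\[C:6](=O)[CH2:3][CH2:5]O`. Here C6 is still a carbonyl carbon, but it is now a ketone carbon, tied to C3 where H6 used to be, and H6 has ended up on C5, the carbon with the hydroxyl group.

Reading the two sides against each other gives the list of changes. C3-C6 forms. C5-H6 forms. C6-H6 breaks. C5-C3 drops to a single bond. The aldehyde has been added across the double bond, carbon to one end and hydrogen to the other. The four reacting atoms C3, C5, H6 and C6 close a ring of four atoms at the transition state.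

That leaves the questions a drawing cannot settle. Does the carbon-carbon bond go in along with the hydrogen shift, or is there a sequence? Where on the way does the top of the hill sit? And how high is that hill?

Two conventions are needed for the walk along the path. For the energies, the level is B3LYP-D3(BJ)/def2-SVP in the gas phase and the energies are given in electronic energy, unless something else is named; a barrier is counted from the complex of the two partners. For the bonds, by bond order is meant the Wiberg bond order in the IAO basis.

The place to look at the reactant end is the gap between C3 and C6, and alongside it the grip that C6 still has on H6. The calculation finds that 25% into the stretch of the path in which the bonds change, the electronic energy at B3LYP-D3(BJ)/def2-SVP in the gas phase stands at 27.4 kcal/mol above the complex of the two partners; C5-H6 is 2.13 Å long (bond order 0.01), C3-C6 is 2.06 Å long (0.26), C6-H6 is 1.13 Å long (0.85).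

Next comes the question of sequence for the carbon-carbon bond and the hydrogen. Followed over the whole stretch, along the path C5-H6 lags behind C3-C6. The same question can be put for the bond that has to let H6 go, and here along the path C3-C6 changes before C6-H6. For the two bonds to H6 themselves, along the path C6-H6 and C5-H6 change together.

Where is the summit? In the computed profile the transition state lies at 64% of the stretch of the path in which the bonds change. At that summit the path shows a 45.1 kcal/mol barrier in electronic energy above the complex of the two partners at B3LYP-D3(BJ)/def2-SVP in the gas phase. A second energy on the same geometries yields a 46.9 kcal/mol barrier in electronic energy above the complex of the two partners at ωB97M-V/def2-TZVP//B3LYP-D3(BJ)/def2-SVP in the gas phase.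

What remains is the product end. The things to check there are whether H6 has settled on C5, what is left between H6 and C6, and where the new carbon-carbon link stands. According to the optimised path, 98% into the stretch of the path in which the bonds change, the electronic energy at B3LYP-D3(BJ)/def2-SVP in the gas phase stands at 3.0 kcal/mol above the complex of the two partners; C5-H6 is 1.13 Å long (bond order 0.88), C3-C6 is 1.56 Å long (0.93), C6-H6 is 1.86 Å long (0.05).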